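`C/[N:4]=[N+:5](\C)[N-:9]C(=O)C(F)(F)F.N#CC[C:2]#[CH:3]>>C[N:4]1[N:5](C)[N:9](C(=O)C(F)(F)F)[C:2](CC#N)=[CH:3]1`

`C/[N:4]=[N+:5](\C)[N-:9]C(=O)C(F)(F)F.C[C:2]#[CH:3]>>C[N:4]1[N:5](C)[N:9](C(=O)C(F)(F)F)[C:2](C)=[CH:3]1`

The pair shown is made of two reactions of a single class: from left to right as drawn, a 1,3-dipolar cycloaddition of an azimine to an alkyne each time.

The single change between the two structures is the group on C2: a cyanomethyl group in the cyanomethyl member, a methyl group in the methyl member. The left-hand side of each reaction holds two molecules. One, the same in both members, is the azimine, a chain of N4, N5 and N9. N4 carries a methyl group, N5 a methyl group and a formal positive charge, and N9 a formal negative charge and a trifluoroacetyl group; N4-N5 is drawn as a double bond. The other molecule is a terminal alkyne with the triple bond C3-C2, hydrogen on C3 and the varied group on C2. The right-hand side of each reaction is one neutral molecule, with a five-membered ring of N4, N5, N9, C2 and C3. Two bonds are new there: N4-C3 and N9-C2. As drawn, no pair of atoms loses its bond. N4-N5 drops to a single bond, C3-C2 is a double bond on the right-hand side, and the formal charges on N5 and N9 are gone. On both sides the varied group stands on C2, an atom whose bonds change; on the right-hand side C2 is a ring carbon bonded to N9 and C3. In the cyanomethyl member a methylene carbon stands between C2 and the cyano group.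

At neither level is a structure relaxed again: reactants and products stand as optimised at B3LYP-D3(BJ)/def2-SVP; either member's reaction energy is a difference between the separate, relaxed molecules of the two sides: right-hand side less left-hand side; the four reaction energies are electronic energies, computed for the gas phase; which member has the lower, that is the more negative, reaction energy is said only for differences above 1.0 kcal/mol.

At B3LYP-D3(BJ)/def2-SVP the reaction energy of the cyanomethyl member is -68.2 kcal/mol and that of the methyl member -64.5 kcal/mol; the difference comes to 3.7 kcal/mol, and the lower value belongs to the cyanomethyl member.

Taken at ωB97M-V/def2-TZVP, the reaction energy is -64.8 kcal/mol in the cyanomethyl member's case and -61.5 kcal/mol in the methyl member's; the cyanomethyl member's reaction energy is the lower of the two, by 3.3 kcal/mol.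

The methyl member's reaction energy less the cyanomethyl member's equals the energy of an exchange on paper, in which the methyl member's reaction runs forwards and the cyanomethyl member's backwards.

As the level changes, the cyanomethyl member's reaction energy shifts by +3.4 kcal/mol, the methyl member's by +3.0 kcal/mol; the difference reads +3.7 kcal/mol at B3LYP-D3(BJ)/def2-SVP and +3.3 kcal/mol at ωB97M-V/def2-TZVP and so changes by 0.4 kcal/mol.

From 377 reactions of this class 570 pairs were formed and counted: this change of level shifts a reaction energy by 1.6 kcal/mol and the difference within a pair by 1.1 kcal/mol, median sizes; in eight pairs out of ten the difference changes by at most 2.0 kcal/mol; 447 pairs can be ranked at B3LYP-D3(BJ)/def2-SVP, and at ωB97M-V/def2-TZVP the ranking is unchanged in 417, reversed in 1 and lost, as too close, in 29; that count includes this pair.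

On a further pair from this class, the difference at ωB97M-V/def2-TZVP can be put equal to the one at B3LYP-D3(BJ)/def2-SVP, a rule that is off by 2.0 kcal/mol or less eight times out of ten; in 417 of the 447 ranked pairs the lower member stays the same; one reaction energy alone shifts by 1.6 kcal/mol in the median, more than the 1.1 kcal/mol of a difference but short of double; what is measured is the change of level, not the error of either level.

For this pair the rule is off by 0.4 kcal/mol, a miss within the 2.0 kcal/mol that covers eight pairs in ten; and the cyanomethyl member keeps the lower reaction energy from B3LYP-D3(BJ)/def2-SVP to ωB97M-V/def2-TZVP.

How often such an estimate holds was counted on some computed cases of the class; for further cases it may hold less often.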